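`F/[CH:9]=[CH:7]/[CH:1]=[CH2:4].CNC(=O)[CH:5]=[CH2:3]>>CNC(=O)[C@H:5]1[C@H:9](F)[CH:7]=[CH:1][CH2:4][CH2:3]1` and `F/[CH:9]=[CH:7]/[CH:1]=[CH2:4].O=C[CH:5]=[CH2:3]>>O=C[C@@H:5]1[C@@H:9](F)[CH:7]=[CH:1][CH2:4][CH2:3]1`.

The two reactions drawn here belong to one class: read from left to right, each is a Diels-Alder reaction.

The single change between the two drawings sits on C5: the methylcarbamoyl member has a methylcarbamoyl group there, a carbonyl bonded to a nitrogen that bears one methyl, and the formyl member has a formyl group, a carbonyl bonded to hydrogen. Everything else in the drawings is shared. The diene in both is a fluorinated butadiene, the four-carbon chain C9, C7, C1, C4, with fluorine on C9 and a bare methylene at C4. The alkene partner has a methylene at C3 and the changed group at C5, which makes it an acrylamide in the methylcarbamoyl member and acrolein in the formyl member. In both reactions two bonds form, C4-C3 and C9-C5, and none breaks outright. C4-C1, C7-C9 and C3-C5 each drop to a single bond, and C1-C7 rises to a double bond. The changed group stands directly on a reacting atom: C5 is the carbon that takes the new bond to C9, the carbon with the fluorine. Each product is a cyclohexene with its ring double bond at C7-C1, fluorine on C9 and, on the neighbouring ring carbon C5, the methylcarbamoyl or the formyl group.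

The barriers are told in electronic energy, in the gas phase; both levels are asked on one set of geometries, optimised at B3LYP-D3(BJ)/def2-SVP; a barrier means, for both members, the height above the separated molecules; at 1.0 kcal/mol or less a gap counts as too close to call.

At B3LYP-D3(BJ)/def2-SVP the barrier is 9.0 kcal/mol for the methylcarbamoyl member and 9.6 kcal/mol for the formyl member; at 0.6 kcal/mol apart the two are too close to call.

The barriers at ωB97M-V/def2-TZVP are 15.9 kcal/mol for the methylcarbamoyl member and 17.1 kcal/mol for the formyl member; between the two lies a gap of 1.2 kcal/mol, the methylcarbamoyl member being the lower.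

Going from B3LYP-D3(BJ)/def2-SVP to ωB97M-V/def2-TZVP, the barrier of the methylcarbamoyl member moves by +6.9 kcal/mol, that of the formyl member by +7.5 kcal/mol; the gap, the formyl member's barrier less the methylcarbamoyl member's, goes from +0.6 kcal/mol to +1.2 kcal/mol: a move of 0.6 kcal/mol.

With 3,504 pairs of 3,747 reactions of this class counted, the same change of level moves a barrier by 6.8 kcal/mol in the median and a pair's gap by 0.4 kcal/mol, sizes without sign; eight of ten gaps move by 0.8 kcal/mol or less; of the 2,050 pairs whose gap is called at B3LYP-D3(BJ)/def2-SVP, the order is kept at ωB97M-V/def2-TZVP by 1,708, turned round by 3 and too close to call for 339; the count holds this pair too.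

When a further pair of the class is taken up, the gap at ωB97M-V/def2-TZVP is usually found within 0.8 kcal/mol of the gap at B3LYP-D3(BJ)/def2-SVP; the barriers themselves move at least twice as far: 6.8 kcal/mol in the median against 0.4 kcal/mol; these numbers are on the change of level alone, not on how true either level is.

Worked on this pair: a move of 0.6 kcal/mol, within the 0.8 kcal/mol that eight of ten keep; and an order that cannot be called at B3LYP-D3(BJ)/def2-SVP is called at ωB97M-V/def2-TZVP: the lower barrier is the methylcarbamoyl member's.

How often such an estimate holds was counted on some computed cases of the class; for further cases it may hold less often.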